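`C[C:8]1=[N:6]C[CH2:4][O:2]1`

Student: When somebody quotes a barrier for this rearrangement, which level does the number belong to, and what do other levels make of it?

Tutor: Begin with the ring in which the bonds change. At the saddle point the reacting atoms N6, C8, O2 and C4 form a ring of four atoms. Now read the drawn structures. The reactant `C[C:8]1=[N:6]C[CH2:4][O:2]1` is a ring of five atoms in which O2 links C8 to the methylene carbon C4, while N6 is double-bonded to C8, the carbon that carries the methyl group. In the product `C[C:8]([N:6]1C[CH2:4]1)=[O:2]` the methylene carbon has changed partners. N6-C4 forms, and this closes a ring of three atoms around the nitrogen. C4-O2 breaks. C8-O2 rises to a double bond, and C8-N6 drops to a single bond. All of this happens in the same step.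

That leaves your questions open. How high is the saddle point above the reactant? How does the answer depend on the level at which the energy is taken? What does the dispersion term contribute?

A convention comes before any energy: the level is B3LYP-D3(BJ)/def2-SVP in the gas phase and the energies are given in electronic energy, unless something else is named; a barrier is counted from the minimum at the reactant end of the path. The saddle point and the minima on both sides were optimised there, and every other level is an energy evaluation on those same structures.

Take the shifts to begin with, starting with the same level stripped of its correction: at B3LYP-D3(BJ)/def2-SVP, in electronic energy, the D3(BJ) dispersion term moves the barrier, counted from the minimum at the reactant end of the path, by 0.5 kcal/mol, which counts as about the same. Next comes the other level, for which set against B3LYP-D3(BJ)/def2-SVP, M06-2X/def2-TZVP//B3LYP-D3(BJ)/def2-SVP raises the barrier, counted from the minimum at the reactant end of the path, by 6.4 kcal/mol, both in electronic energy in the gas phase.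

With the shifts in hand, here are the barriers themselves for this one saddle point: keeping the structures of the saddle point and of the minima on both sides as B3LYP-D3(BJ)/def2-SVP gave them, the barrier in electronic energy above the minimum at the reactant end of the path in the gas phase is 61.0 kcal/mol at B3LYP-D3(BJ)/def2-SVP, 61.5 kcal/mol at B3LYP/def2-SVP and 67.4 kcal/mol at M06-2X/def2-TZVP.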